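How high is the barrier of this step, and can it be quoted as one number?

Begin with what sits on the reacting atoms in `C[C:4](C)=[CH:9][CH2:3][S@:8](C)=[N:1]C(=O)C1CC1>>C[C:4](C)([CH:9]=[CH2:3])[N:1](C(=O)C1CC1)[S:8]C`. S8 carries a methyl group and a double bond to N1, and N1 carries the cyclopropanecarbonyl group. C3 is a methylene group joined to S8 and C9. C9 holds one hydrogen and a double bond to C4, which carries two methyl groups. Comparing the two sides, C4-N1 forms and C3-S8 breaks. C9-C3 rises to a double bond, and C4-C9 drops to a single bond.

The step drawn here, read from left to right, is a [2,3] rearrangement of an allyl sulfilimine to an N-allyl sulfenamide.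

The forecaster reasoned that a concerted pericyclic shift through a compact cyclic transition state would keep the barrier in check. It expected the amide carbonyl on N1 to help lengthen the breaking sulfur-carbon bond. The two methyl groups on C4 should add some cost as N1 approached. The forecaster argued that a strong carbon-nitrogen bond and a neutral sulfur-nitrogen single bond would replace a weak, polarized sulfur-nitrogen double bond and a sulfur-carbon bond. It judged that trading a trisubstituted alkene for a terminal one would cost some stability, and that relief of the charge separation at sulfur would outweigh it. The forecaster concluded that the step would release energy. It guessed one figure for the barrier and one for the reaction energy.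

Now fix what the word barrier refers to: here the level is ωB97M-V/def2-TZVP//B3LYP-D3(BJ)/def2-SVP in the gas phase, energies are told in electronic energy and a barrier is measured from the reactant at its lowest located minimum, save where something else is named. On that footing the calculation gives a 26.3 kcal/mol barrier at ωB97M-V/def2-TZVP//B3LYP-D3(BJ)/def2-SVP in the gas phase, in electronic energy, above the reactant at its lowest located minimum. The blind forecast of 22.0 kcal/mol for the barrier in electronic energy above the reactant at its lowest located minimum at ωB97M-V/def2-TZVP//B3LYP-D3(BJ)/def2-SVP in the gas phase proved 4.3 kcal/mol too low.

The same saddle point carries other numbers too. Level after level on the same structures (the saddle point and the minima on both sides, from B3LYP-D3(BJ)/def2-SVP), the barrier in electronic energy above the reactant at its lowest located minimum in the gas phase reads 15.7 kcal/mol at B3LYP-D3(BJ)/def2-SVP, 23.4 kcal/mol at M06-2X/6-31G(d), 26.4 kcal/mol at ωB97X-D/def2-TZVP and 26.3 kcal/mol at ωB97M-V/def2-TZVP. Take the shifts one at a time: going from B3LYP-D3(BJ)/def2-SVP to M06-2X/6-31G(d)//B3LYP-D3(BJ)/def2-SVP, in electronic energy in the gas phase, raises the barrier, counted from the reactant at its lowest located minimum, by 7.7 kcal/mol. In the same way, going from B3LYP-D3(BJ)/def2-SVP to ωB97X-D/def2-TZVP//B3LYP-D3(BJ)/def2-SVP, in electronic energy in the gas phase, raises the barrier, counted from the reactant at its lowest located minimum, by 10.7 kcal/mol.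

Where does the step lead? The path ends with a reaction energy of -20.2 kcal/mol at ωB97M-V/def2-TZVP//B3LYP-D3(BJ)/def2-SVP in the gas phase, in electronic energy, between the minima at the two ends of the path. The same minima carry a reaction energy of -26.0 kcal/mol at B3LYP-D3(BJ)/def2-SVP in the gas phase, in electronic energy, between the minima at the two ends of the path. The two species give a reaction energy of -11.0 kcal/mol at ωB97M-V/def2-TZVP//B3LYP-D3(BJ)/def2-SVP in the gas phase, in electronic energy, between the reactant and the product, each at its lowest located minimum. The blind forecast of -18.0 kcal/mol for the reaction energy in electronic energy between the reactant and the product, each at its lowest located minimum at ωB97M-V/def2-TZVP//B3LYP-D3(BJ)/def2-SVP in the gas phase proved 7.0 kcal/mol too low.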